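Two bonds have to be made in `N#CC[N:3]=[N+:8]=[N-:2].C[C:9]#[C:5]c1cccc(F)c1>>C[c:9]1[n:3](CC#N)[n:8][n:2][c:5]1-c1cccc(F)c1`: N3-C9 and N2-C5. Look at who carries what. N3 is the azide nitrogen that bears the cyanomethyl group, N2 is the terminal azide nitrogen, and N8 stands between them. C9 is the alkyne carbon with the methyl group, and C5 is the alkyne carbon with the fluorophenyl ring. What has to break? No bond goes outright: N8-N2 and C9-C5 stay in place and end up as bonds of the new ring. The product `Cc1c(-c2cccc(F)c2)nnn1CC#N` holds a five-membered ring of three nitrogens and two carbons, with the cyanomethyl group on one nitrogen.

The step drawn here, read from left to right, is a 1,3-dipolar cycloaddition of an azide to an alkyne.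

What do you need to ask now? How high is the saddle point between these two sides, and how much does that height depend on what you call the barrier? Which kind of energy are you quoting, and from which method? What follows is electronic energy at ωB97M-V/def2-TZVP on geometries from B3LYP-D3(BJ)/def2-SVP in the gas phase, with each barrier counted from the separated molecules, wherever nothing else is named. On that footing the calculation gives a 20.6 kcal/mol barrier above the separated molecules, in electronic energy at ωB97M-V/def2-TZVP//B3LYP-D3(BJ)/def2-SVP in the gas phase.

What happens once you leave the bare electronic energy? Take zero-point energy first, and you find a 21.3 kcal/mol barrier above the separated molecules, in electronic energy with zero-point energy at ωB97M-V/def2-TZVP//B3LYP-D3(BJ)/def2-SVP in the gas phase. The enthalpy of activation is the enthalpy of the saddle point minus that of the separated molecules, which puts thermal energy and the pressure-volume term on top of the electronic and zero-point parts. For this saddle point you get a 20.9 kcal/mol barrier above the separated molecules, in enthalpy at ωB97M-V/def2-TZVP//B3LYP-D3(BJ)/def2-SVP in the gas phase. Free energy comes next, and here you meet a 34.8 kcal/mol barrier above the separated molecules, in free energy (harmonic, 1 atm) at ωB97M-V/def2-TZVP//B3LYP-D3(BJ)/def2-SVP in the gas phase. Does the treatment of the low modes matter? Switch it and you find a 35.4 kcal/mol barrier above the separated molecules, in free energy (low modes after Grimme, 1 atm) at ωB97M-V/def2-TZVP//B3LYP-D3(BJ)/def2-SVP in the gas phase. And the standard state? Change that too, and the harmonic value becomes a 32.9 kcal/mol barrier above the separated molecules, in free energy (harmonic, 1 M) at ωB97M-V/def2-TZVP//B3LYP-D3(BJ)/def2-SVP in the gas phase. The value with the other low-mode treatment becomes a 33.5 kcal/mol barrier above the separated molecules, in free energy (low modes after Grimme, 1 M) at ωB97M-V/def2-TZVP//B3LYP-D3(BJ)/def2-SVP in the gas phase.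

Now turn from the kind of energy to the method. What does each one give? Keeping the structures of the saddle point and of the minima on both sides as B3LYP-D3(BJ)/def2-SVP gave them, the barrier in electronic energy above the separated molecules in the gas phase is 15.0 kcal/mol at B3LYP-D3(BJ)/def2-SVP, 20.7 kcal/mol at M06-2X/6-311+G(d,p), 23.8 kcal/mol at M06-2X/def2-TZVP, 20.5 kcal/mol at ωB97X-D/6-311+G(d,p) and 20.6 kcal/mol at ωB97M-V/def2-TZVP. How far does each stand from the method you started the geometry with? Take them one at a time. Set against B3LYP-D3(BJ)/def2-SVP, M06-2X/6-311+G(d,p)//B3LYP-D3(BJ)/def2-SVP raises the barrier, counted from the separated molecules, by 5.7 kcal/mol; both barriers are in electronic energy in the gas phase. Next, set against B3LYP-D3(BJ)/def2-SVP, M06-2X/def2-TZVP//B3LYP-D3(BJ)/def2-SVP raises the barrier, counted from the separated molecules, by 8.8 kcal/mol; both barriers are in electronic energy in the gas phase. Then, set against B3LYP-D3(BJ)/def2-SVP, ωB97X-D/6-311+G(d,p)//B3LYP-D3(BJ)/def2-SVP raises the barrier, counted from the separated molecules, by 5.5 kcal/mol; both barriers are in electronic energy in the gas phase.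

Where does the step lead? The path shows a reaction energy of -65.9 kcal/mol between the minima at the two ends of the path, in electronic energy at B3LYP-D3(BJ)/def2-SVP in the gas phase. The step ends with a reaction energy of -68.2 kcal/mol between the minima at the two ends of the path, in electronic energy at ωB97M-V/def2-TZVP//B3LYP-D3(BJ)/def2-SVP in the gas phase.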